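`Cn1n(-c2ccccc2)[c:4](=[O:3])[c:10](-[n:9]2[c:2](=[O:8])c3sc(=S)n(-c4ccc(Cl)cc4)c3n[c:6]2[CH3:1])[c:5]1[CH3:7]`

Methyl groups and carbonyls sit on each side of the bond that moves here, the one joining ring nitrogen N9 of the fused pyrimidinone to C10 of the five-membered pyrazolone. Here is the compound, and it is worth keeping the sketch beside you as you read: `Cn1n(-c2ccccc2)[c:4](=[O:3])[c:10](-[n:9]2[c:2](=[O:8])c3sc(=S)n(-c4ccc(Cl)cc4)c3n[c:6]2[CH3:1])[c:5]1[CH3:7]`. No bond forms or breaks: this is the passage of two linked aromatic rings through a common plane. Of the four atoms beside the axis, C6 bears a methyl group, C2 bears a carbonyl oxygen, C5 bears a methyl group and C4 bears a carbonyl oxygen. In the flat form C6 lines up with C4, and C2 with C5. Behind both geometries and energies stands OrbMol v2, a neural network potential.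

The forecaster, working from the drawing alone, reasoned that substituents on every flanking position would force the rings close to a right angle at the minimum, with the pull between the carbonyl dipoles and the unequal bulk of oxygen and methyl tipping them a little off it. Overlap across the bond looked too weak to compete with the cost of flattening. The forecaster judged this passage the better of the pair, as each methyl went by a carbonyl oxygen, sparing methyl against methyl and oxygen against oxygen, with weak attraction between methyl hydrogens and oxygen offering a little relief. Still, the forecaster saw that both tight contacts had to happen at once. The outward splay of the outer angles of the five-membered ring seemed to open the bay and bring the barrier well under that of a system of six-membered rings with the same substitution. At the crossing the forecaster pictured N9-C10 stretching, the angles opening and the rings puckering a little, and settled on a barrier giving slow turning at ordinary temperature without a truly durable pair of forms.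

Now for what the calculation found. Barriers start from the starting minimum, in gas-phase electronic energy, unless said otherwise. The path crosses a saddle point 29.1 kcal/mol above the start in electronic energy and comes to a barrier of 30.4 kcal/mol in free energy at 298 K, Grimme's treatment of low modes. The barrier belongs to one starting conformer. The forecast of 20.0 kcal/mol for the barrier in electronic energy proved 9.1 kcal/mol too low. Counted from the start, the final form is 1.1 kcal/mol higher in electronic energy; the free energy of the step at 298 K comes to 0.9 kcal/mol. The energy ledger closes with 28.0 kcal/mol in electronic energy for the reverse step. The potential imitates ωB97M-V with def2-TZVPD.

Next comes the geometry, the part worth pencilling onto your sketch. The twist about N9-C10 is about 65° in the first minimum, 6° at the saddle and about 60° in the second minimum. The guess for the twist at the start, 84°, lay about 19° too wide. Now watch the edges of the molecule as the rings pass. At the saddle point, where C6 meets C4, H1···O3 is down to 2.33 Å. On the edge where C2 faces C5, the closest contact at the saddle point is O8···H7 at 2.35 Å. Then look at the hinge itself. N9-C10 moves from 1.42 Å in the first minimum to 1.43 Å at the saddle point and to 1.42 Å in the second minimum, and the angle C2-N9-C10 passes from 116° through 118° in the transition structure to 116°. The torsion C6-N9-C10-C5 is -172° at the saddle point. The passage with C6 facing C5 was not computed.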